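Two bonds have to be made in `Fc1ccc([C:9]#[N+:8][S-:4])cc1.CS[CH:5]=[CH2:2]>>CS[C@H:5]1[C:9](c2ccc(F)cc2)=[N:8][S:4][CH2:2]1`: C9-C5 and S4-C2. As drawn, from left to right, this step is a 1,3-dipolar cycloaddition of a nitrile sulfide to an alkene. No bond is broken outright: C9-N8, a triple bond as drawn, ends as a double bond, and C5-C2 drops to a single bond.

What does the nitrile sulfide bring? It is `Fc1ccc([C:9]#[N+:8][S-:4])cc1`, with a chain of three reacting atoms: C9, N8 and S4. C9 is triply bonded to N8, which bears the formal positive charge. S4 stands at the end of the chain and bears the formal negative charge. N8 and S4 carry no other group. The one substituent is on C9, a benzene ring with a fluorine atom in the para position.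

What does the alkene bring? It is `[CH2:2]=[CH:5]SC`, methyl vinyl sulfide. C5 and C2 are the two carbons of its double bond. C5 bears one hydrogen and the methylthio group, whose sulfur is a different atom from S4. C2 is the methylene end, with two hydrogens.

Which end meets which? C9, the aryl-bearing carbon of the chain, is joined to C5, the carbon with the methylthio group. S4, the sulfur end, is joined to the methylene carbon C2.

What is new in the product? `CS[C@@H:5]1[CH2:2][S:4][N:8]=[C:9]1c1ccc(F)cc1` has a five-membered ring made up of C5, C9, N8, S4 and C2, and it carries no formal charges. C5 now has bonds to C9 and C2, keeps its hydrogen and methylthio group, and is drawn as a stereocentre. S4 now links N8 to C2.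

Electronic energies in the gas phase, barriers from the separated molecules; both levels on geometries from B3LYP-D3(BJ)/def2-SVP. Between M06-2X/def2-TZVP and ωB97M-V/def2-TZVP this step's barrier moves by -2.1 kcal/mol: from 12.8 kcal/mol to 10.7 kcal/mol. Its class, 453 steps computed alike, has a median of -1.4 kcal/mol for that change, with eight of ten from -2.0 kcal/mol to -0.9 kcal/mol: this step lies under the lower end of that span. For a next step of this class computed alike: add the class's median to the barrier at M06-2X/def2-TZVP and allow for 0.6 kcal/mol: so near the sum came to the barrier at ωB97M-V/def2-TZVP in eight of ten or more of these steps. Held against this step: the sum, 11.4 kcal/mol, lies 0.7 kcal/mol from the barrier at ωB97M-V/def2-TZVP, 10.7 kcal/mol: outside the allowance.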